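The frontier orbital energies belong to two molecules: partner A is `C[CH:7]=[N+:3]=[N-:9]`, which bears N3, C7 and N9, and partner B is `CCN(C)[C:4]#[N:2]`, which bears N2 and C4. The calculation places the HOMO of partner A at -5.7 eV at B3LYP-D3(BJ)/def2-SVP and the LUMO of partner A at -1.2 eV at B3LYP-D3(BJ)/def2-SVP. Partner B has the HOMO of partner B at -6.6 eV at B3LYP-D3(BJ)/def2-SVP and the LUMO of partner B at 1.0 eV at B3LYP-D3(BJ)/def2-SVP. Which pairing of a filled with an empty orbital has the narrower gap? The gap from the HOMO of partner B to the LUMO of partner A at B3LYP-D3(BJ)/def2-SVP, 5.4 eV, is smaller than the gap from the HOMO of partner A to the LUMO of partner B at B3LYP-D3(BJ)/def2-SVP, 6.7 eV.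

The whole step is drawn as `C[CH:7]=[N+:3]=[N-:9].CCN(C)[C:4]#[N:2]>>CCN(C)[C:4]1=[N:2][N:9]=[N:3][C@H:7]1C`.

The step drawn here, read from left to right, is a 1,3-dipolar cycloaddition of a diazo compound to a nitrile.

Two bonds form, C7-C4 and N9-N2. They close a ring of five atoms: C4, N2, N9, N3 and C7. The ring carbon C7 bears a methyl group and a hydrogen, and C4 bears an amino nitrogen with an ethyl and a methyl group. As drawn, C7-N3 drops to a single bond and C4-N2 drops to a double bond.

How long are the forming bonds at the saddle point? The optimised structure has C7-C4 at 2.08 Å and N9-N2 at 2.34 Å at the transition state. The finished ring has C7-C4 measuring 1.51 Å at the product end of the path and N9-N2 measuring 1.40 Å.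

Bond orders are the next measure: the charges are IAO charges and the bond orders are of Wiberg's kind, in the IAO basis, at B3LYP-D3(BJ)/def2-SVP. The saddle point carries a bond order of 0.38 for C7-C4 at the transition state and a bond order of 0.25 for N9-N2. Among the bonds present in the partners, the same structure has a bond order of 1.20 for C7-N3, a bond order of 2.40 for C4-N2 and a bond order of 2.38 for N3-N9. How far has each forming bond come? C7-C4 has made 39% of its change in bond order, and N9-N2 has made 22% of its change in bond order. Where on the path does this point lie? On average the two forming bonds stand at 31% of their change in bond order, and the transition state is early.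

Which partner gives electrons on the way there? In the calculation, partner A has given up 0.20 e of charge at the transition state, and partner B has taken up 0.20 e of charge at the transition state.

What does it cost to bend each partner into shape, and what comes back from their contact? Energies now enter the account, and energies are given in free energy (harmonic, 1 M) at ωB97M-V/def2-TZVP//B3LYP-D3(BJ)/def2-SVP in the gas phase, unless something else is named, and a barrier is counted from the complex of the two partners. For the two partners, the 18.1 kcal/mol of electronic energy to distort partner A, the 15.7 kcal/mol of electronic energy to distort partner B and the electronic interaction energy of -17.4 kcal/mol between them add up to the barrier of 16.4 kcal/mol in electronic energy above the separated molecules at B3LYP-D3(BJ)/def2-SVP in the gas phase.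

How high is the barrier, and where does the step end? The calculation gives a 29.1 kcal/mol barrier in free energy (harmonic, 1 M) above the complex of the two partners at ωB97M-V/def2-TZVP//B3LYP-D3(BJ)/def2-SVP in the gas phase. The path has a single stage. The step closes with a reaction energy of -14.8 kcal/mol in free energy (harmonic, 1 M) between the minima at the two ends of the path at ωB97M-V/def2-TZVP//B3LYP-D3(BJ)/def2-SVP in the gas phase.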